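The question: for the step `C/[N:8]=[CH:2]/[C:4](C1OCCO1)=[C:1](/C)[CH3:9]>>C[NH:8]/[CH:2]=[C:4](/C1OCCO1)[C:1](C)=[CH2:9]`, how high is the barrier and what does the transition state look like?

On seeing the structures, the forecaster reasoned that the migrating hydrogen would close a cyclic array with the two conjugated double bonds. The forecaster pictured those double bonds walking one position over.

As drawn, from left to right, this step is a [1,5] sigmatropic shift of hydrogen from a methyl group, cis to the imine carbon and facing the lone pair of nitrogen, to the nitrogen of a 1-azadiene, giving a dienamine.

The drawing can be read atom by atom. In the reactant, the methyl carbon C9 stands on C1 and carries H9. C1 also bears a second methyl group and is doubly bonded to C4. C4 carries the dioxolane ring and is joined to C2. C2 is doubly bonded to N8, and N8 bears a methyl group of its own. The dioxolane ring is five-membered and holds two oxygen atoms. In the product, the former H9 stands on N8 and C9 is a methylene end. H9-C9 breaks and H9-N8 forms. C9-C1 rises to a double bond and C1-C4 drops to a single bond. C4-C2 rises to a double bond and C2-N8 drops to a single bond.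

The forecaster reasoned that the hydrogen would have to bridge C9 and N8 across a puckered ring, and that the framework would have to flatten. The forecaster thought that this motion would carry the cost of the step. The forecaster argued that nitrogen would be a better acceptor of hydrogen than a carbon terminus, owing to its lone pair and its higher electronegativity. It judged that this would ease the climb.

At the transition state the hydrogen should stand roughly halfway between C9 and N8, with both partial bonds long. The forecaster reasoned that the breaking bond to C9 should be slightly longer than the forming bond to N8, because a bond from hydrogen to carbon would intrinsically exceed one to nitrogen in length. The forecaster concluded that the transition state would be central.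

Turning to the calculation, the geometry comes first, and the breaking bond is the place to begin. The optimised reactant has H9-C9 at 1.10 Å at the reactant end of the path. On this same side the saddle point has H9-C9 at 1.39 Å at the transition state. The forecast of 1.39 Å for H9-C9 came out exactly right, which counts as a hit.

The forming bond is the next to look at. The optimised saddle point has H9-N8 at 1.32 Å. For this bond, the forecast of 1.34 Å for H9-N8 came out 0.02 Å too long, which counts as a hit. The product carries H9-N8 at 1.02 Å at the product end of the path.

The motion that carries the hydrogen across is a vibration of the saddle point, which has a single imaginary frequency of 1772i cm-1. H9-N8 makes up 52% of the stretching of the two forming and breaking bonds in the imaginary mode, and H9-C9 makes up 48% of the stretching of the two forming and breaking bonds in the imaginary mode.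

What remains of the geometry is the state of the bonds. The bond orders are of Wiberg's kind, in the IAO basis and the charges are IAO charges, at B3LYP-D3(BJ)/def2-SVP. The two partial bonds to the migrating hydrogen come out with a bond order of 0.44 for H9-N8 at the transition state and a bond order of 0.45 for H9-C9. Along the chain, one pair of bonds shows a bond order of 1.33 for C9-C1 and a bond order of 1.30 for C4-C2. The other pair shows a bond order of 1.41 for C1-C4 and a bond order of 1.56 for C2-N8.

How far has the hydrogen transfer come at this point? H9-N8 stands at 50% of its change in bond order, and H9-C9 stands at 53% of its change in bond order. On average the two forming and breaking bonds stand at 51% of their change in bond order. H9-C9 and H9-N8 are about equally far along at the transition state. The blind forecast that the transition state would be central holds: the saddle point is central. The path runs in one stage.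

The charges on the three atoms at the centre of the transfer can be set side by side. The migrating atom appears as H9 with a charge of 0.16 e at the reactant end of the path and as H9 with a charge of 0.21 e at the transition state. The methyl carbon appears as C9 with a charge of -0.39 e at the reactant end of the path and as C9 with a charge of -0.46 e at the transition state. The imine nitrogen appears as N8 with a charge of -0.28 e at the reactant end of the path and as N8 with a charge of -0.26 e at the transition state.

The energies come next. Unless the sentence names something else, read every energy as electronic energy at M06-2X/def2-TZVP on geometries from B3LYP-D3(BJ)/def2-SVP in the gas phase and every barrier as measured from the reactant at its lowest located minimum. The two ends of the step are separated by a -0.7 kcal/mol reaction energy between the reactant and the product, each at its lowest located minimum, in electronic energy at M06-2X/def2-TZVP//B3LYP-D3(BJ)/def2-SVP in the gas phase.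

The surrounding medium is the next matter to settle. The barrier, counted from the reactant at its lowest located minimum, moves by 0.8 kcal/mol on the way from the gas phase into the SMD (solvation model based on density) continuum model of acetonitrile, at B3LYP-D3(BJ)/def2-SVP, in electronic energy: the two values count as about the same. The barrier, counted from the reactant at its lowest located minimum, moves by 0.3 kcal/mol on the way from the gas phase into the SMD (solvation model based on density) continuum model of toluene, at B3LYP-D3(BJ)/def2-SVP, in electronic energy: the two values count as about the same.

The last question is how high the step stands. Going through the methods, level after level on the same structures (the saddle point and the minima on both sides, from B3LYP-D3(BJ)/def2-SVP), the barrier in electronic energy above the reactant at its lowest located minimum in the gas phase reads 22.8 kcal/mol at B3LYP-D3(BJ)/def2-SVP, 27.1 kcal/mol at B3LYP/6-31G(d), 27.4 kcal/mol at ωB97M-V/def2-TZVP, 26.3 kcal/mol at ωB97X-D/6-311+G(d,p) and 26.7 kcal/mol at M06-2X/def2-TZVP. The blind forecast of 33.0 kcal/mol for the barrier in electronic energy above the reactant at its lowest located minimum at M06-2X/def2-TZVP//B3LYP-D3(BJ)/def2-SVP in the gas phase came out 6.3 kcal/mol too high.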